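On seeing `[CH2:6]=[CH:9][CH:7]=[CH2:5].C[C:4](C)=[CH:8]C(=O)C(F)(F)F>>C[C:4]1(C)[CH2:6][CH:9]=[CH:7][CH2:5][C@@H:8]1C(=O)C(F)(F)F`, the forecaster reasoned that the trifluoroacetyl group on C8 would leave the reacting carbons C4 and C8 short of electrons. As drawn, from left to right, this step is a Diels-Alder reaction. Partner A is `[CH2:6]=[CH:9][CH:7]=[CH2:5]`, which bears C5, C6, C7 and C9, and partner B is `C[C:4](C)=[CH:8]C(=O)C(F)(F)F`, which bears C4 and C8. C6 and C5 are the two end carbons of partner A, and C9 and C7 are its inner carbons. C4 carries two methyl groups and no hydrogen, while C8 carries one hydrogen and the trifluoroacetyl group. In the drawing, C6-C4 and C5-C8 form and close a six-membered ring. C9-C7 rises to a double bond, while C6-C9, C7-C5 and C4-C8 each drop to a single bond.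

The forecaster argued that the two methyl groups on C4 would make the approach of C6 costly and would blunt the electrophilicity of C4. The forecaster concluded that C5-C8 should be the shorter and more developed of the two new bonds, and that C6-C4 should stay much longer. The forecaster judged the transition state to be central, since one bond should be fairly developed and the other should be barely begun. The two methyl groups should add to the barrier through the cost of forming a quaternary center at C4; the trifluoroacetyl group should partly compensate.

The calculated transition state is exo, with the trifluoroacetyl carbonyl group s-cis to the C4-C8 double bond and the reacting atoms in a ring of six atoms. The calculation locates a saddle point with a single imaginary frequency of 428i cm-1, and along the path the bonds change in one stage. At the carbon bearing the two methyl groups, the optimised structure has a C6-C4 distance of 2.08 Å at the transition state. The forecast of 2.70 Å for C6-C4 turned out 0.62 Å too long. The other terminus of partner A shows a C5-C8 distance of 2.47 Å. For this bond, the forecast of 2.15 Å for C5-C8 turned out 0.32 Å too short. The finished ring has a C6-C4 distance of 1.54 Å at the product end of the path and a C5-C8 distance of 1.55 Å.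

On the electronic side, charges are IAO charges and bond orders are Wiberg bond orders in the IAO basis, at B3LYP-D3(BJ)/def2-SVP. The two forming bonds stand at a C6-C4 bond order of 0.45 at the transition state and a C5-C8 bond order of 0.27. In terms of progress, C6-C4 has made 46% of its change in bond order, and C5-C8 has made 27% of its change in bond order. The two forming bonds have made 37% of their change in bond order on average. The blind forecast that the transition state would be central does not hold: this is an early transition state. Between the two forming bonds, at the transition state, C5-C8 is less advanced than C6-C4, and the calculation assigns a synchronicity of 0.75 at the transition state. In the motion across the saddle point, of the stretching of the two forming bonds in the imaginary mode, C6-C4 makes up 68%. The carbon chain of partner A shows a C9-C7 bond order of 1.37 at the transition state, a C6-C9 bond order of 1.44 and a C7-C5 bond order of 1.56. Partner B has a C4-C8 bond order of 1.34. Between the partners, partner A has given up 0.13 e of charge at the transition state, and partner B has taken up 0.13 e of charge at the transition state. Among the frontier orbitals, the gap from the HOMO of partner A to the LUMO of partner B at B3LYP-D3(BJ)/def2-SVP, 4.2 eV, is smaller than the gap from the HOMO of partner B to the LUMO of partner A at B3LYP-D3(BJ)/def2-SVP, 6.5 eV.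

For the energies that now enter, unless something else is named, barriers are counted from the separated molecules and given in electronic energy, in the gas phase, at ωB97X-D/def2-SVP//B3LYP-D3(BJ)/def2-SVP. Building the transition state from the two partners has a cost and a return: the 19.8 kcal/mol of electronic energy to distort partner A, the 16.9 kcal/mol of electronic energy to distort partner B and the electronic interaction energy of -22.5 kcal/mol between them add up to the barrier of 14.2 kcal/mol in electronic energy above the separated molecules at B3LYP-D3(BJ)/def2-SVP in the gas phase. Across the whole step the calculation has a reaction energy that comes to -48.2 kcal/mol in electronic energy between the separate, relaxed molecules of the two sides at ωB97X-D/def2-SVP//B3LYP-D3(BJ)/def2-SVP in the gas phase. For the climb to the saddle point, the calculation has a barrier of 18.1 kcal/mol in electronic energy above the separated molecules at ωB97X-D/def2-SVP//B3LYP-D3(BJ)/def2-SVP in the gas phase. The blind forecast of 22.0 kcal/mol for the barrier in electronic energy above the separated molecules at ωB97X-D/def2-SVP//B3LYP-D3(BJ)/def2-SVP in the gas phase turned out 3.9 kcal/mol too high. On the same geometries the more reliable ωB97M-V/def2-TZVP gives this step a barrier of 20.5 kcal/mol and a reaction energy of -42.1 kcal/mol.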